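Look first at what sits on the reacting atoms in `CC(=O)/[CH:1]=[CH:3]/[CH:4]=[CH2:8].Clc1ccccc1[CH:6]=[O:2]>>CC(=O)[C@H:1]1[CH:3]=[CH:4][CH2:8][O:2][C@@H:6]1c1ccccc1Cl`. C1 carries the acetyl group, and C8 is a methylene end. C6 is the aldehyde carbon, bearing the ortho-chlorophenyl ring, and O2 is its oxygen.

What has to change? Two bonds form, C1-C6 and C8-O2, and a ring of six atoms closes. C3-C4 rises to a double bond, while C1-C3, C4-C8 and C6-O2 each drop to a single bond. The step drawn here, read from left to right, is a hetero-Diels-Alder reaction of a diene with a heterodienophile. The saddle point you are looking at is the exo one.

How high should the climb be? The forecaster reasoned that a carbonyl group was a poor partner for a diene. It argued that the carbon-oxygen pi bond was strong and that no Lewis acid was there to activate it. The forecaster judged the acetyl group on C1 to make the diene a worse donor. It expected a weak electronic match and a barrier above that of an all-carbon case with matched partners.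

And the energy of the whole step? The forecaster reasoned that trading two pi bonds for two sigma bonds was favorable. It thought the lost carbonyl pi bond made the trade less rewarding than in an all-carbon case. The acetyl group would lose conjugation, and the aldehyde would lose its conjugation with the aryl ring. The forecaster concluded that the reaction would run downhill.

Now turn to the calculation, where here the level is ωB97M-V/def2-TZVP//B3LYP-D3(BJ)/def2-SVP in the gas phase, energies are told in electronic energy and a barrier is measured from the separated molecules, save where something else is named. For this saddle point you get a barrier of 24.4 kcal/mol at ωB97M-V/def2-TZVP//B3LYP-D3(BJ)/def2-SVP in the gas phase, in electronic energy, above the separated molecules. On the climb, the blind forecast of 32.0 kcal/mol for the barrier in electronic energy above the separated molecules at ωB97M-V/def2-TZVP//B3LYP-D3(BJ)/def2-SVP in the gas phase turned out 7.6 kcal/mol too high.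

What happens when you keep the structures and change the method? On the geometries optimised at B3LYP-D3(BJ)/def2-SVP, the saddle point's and those of the minima on both sides, the barrier in electronic energy above the separated molecules in the gas phase comes to 19.1 kcal/mol at B3LYP-D3(BJ)/def2-SVP, 22.0 kcal/mol at M06-2X/6-311+G(d,p), 23.9 kcal/mol at M06-2X/def2-TZVP, 20.1 kcal/mol at PBE0-D3(BJ)/def2-TZVP and 24.4 kcal/mol at ωB97M-V/def2-TZVP. How do those shifts look from the geometry's own level? Going from B3LYP-D3(BJ)/def2-SVP to M06-2X/6-311+G(d,p)//B3LYP-D3(BJ)/def2-SVP, in electronic energy in the gas phase, raises the barrier, counted from the separated molecules, by 2.9 kcal/mol. In the same way, going from B3LYP-D3(BJ)/def2-SVP to M06-2X/def2-TZVP//B3LYP-D3(BJ)/def2-SVP, in electronic energy in the gas phase, raises the barrier, counted from the separated molecules, by 4.8 kcal/mol.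

Where does the step lead? The path closes with a reaction energy of -18.6 kcal/mol at ωB97M-V/def2-TZVP//B3LYP-D3(BJ)/def2-SVP in the gas phase, in electronic energy, between the minima at the two ends of the path. Beside it stands a reaction energy of -13.2 kcal/mol at B3LYP-D3(BJ)/def2-SVP in the gas phase, in electronic energy, between the minima at the two ends of the path. The step also carries a reaction energy of -22.3 kcal/mol at ωB97M-V/def2-TZVP//B3LYP-D3(BJ)/def2-SVP in the gas phase, in electronic energy, between the separate, relaxed molecules of the two sides. The blind forecast of -12.0 kcal/mol for the reaction energy in electronic energy between the separate, relaxed molecules of the two sides at ωB97M-V/def2-TZVP//B3LYP-D3(BJ)/def2-SVP in the gas phase turned out 10.3 kcal/mol too high.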